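`C[c:1]1[n:6][n:3][n:8](-c2ccc(C(=O)C(F)(F)F)cc2)[n:7]1`

Bonds that have to change: C1-N6, N8-N3, C1-N7 and N3-N6, in `C[c:1]1[n:6][n:3][n:8](-c2ccc(C(=O)C(F)(F)F)cc2)[n:7]1>>C[C:1]#[N+:7][N-:8]c1ccc(C(=O)C(F)(F)F)cc1.[N:6]#[N:3]`. The step drawn here, read from left to right, is a loss of dinitrogen from a 2,5-disubstituted tetrazole to a nitrile imine.

The reactant `C[c:1]1[n:6][n:3][n:8](-c2ccc(C(=O)C(F)(F)F)cc2)[n:7]1` is one neutral molecule, with no formal charges as drawn, built on a five-membered ring of one carbon and four nitrogens. Going round the ring from the carbon, the atoms are C1, N6, N3, N8 and N7, and N7 closes back onto C1. C1 carries a methyl group. N8 carries a benzene ring, and the para position of that benzene ring carries a trifluoroacetyl group: a ketone carbonyl with a trifluoromethyl group on its carbon. N6, N3 and N7 carry no substituent and no hydrogen. C1 and N8 are therefore the two substituted ring atoms. N7 is the one ring atom bonded to both of them, and N6 and N3 are the pair linking them along the other side of the ring.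

Two ring bonds break in this step, C1-N6 and N8-N3, and these are exactly the two bonds that tie the N6 and N3 pair into the ring. No bond forms between atoms that were unbonded in the reactant: every pair bonded in the products is already bonded in the ring. One molecule gives two. N3 and N6 end up bonded only to each other, as dinitrogen, with N3-N6 drawn as a triple bond. The other product, `C[C:1]#[N+:7][N-:8]c1ccc(C(=O)C(F)(F)F)cc1`, has lost the ring and is an open chain running from the methyl group through C1, N7 and N8 to the benzene ring. Its new features are the triple bond drawn for C1-N7, a formal positive charge on N7 and a formal negative charge on N8. The benzene ring and the trifluoroacetyl group are drawn the same on both sides of the arrow.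

In this class one molecule passes through the saddle point; level, geometries and harmonic frequencies: B3LYP-D3(BJ)/def2-SVP; an ideal gas, 298.15 K, 1 atm; barriers count from the reactant at its lowest located minimum. From electronic to Gibbs free energy a barrier adds three changes: zero-point energy, thermal enthalpy, and entropy times minus the temperature. 36.2 kcal/mol in electronic energy, 32.0 kcal/mol in free energy: a correction of -4.2 kcal/mol. By itself the entropy term is -1.3 kcal/mol: on one molecule's way to the saddle point, translation and nearly all rotation stay as they were. 197 reactions of the class are counted: their median correction is -4.7 kcal/mol, and four of five run from -5.0 kcal/mol to -4.1 kcal/mol; here it lies inside that range. Among these reactions a correction of -4.7 kcal/mol brought the electronic barrier to the one in free energy, within a margin of 0.6 kcal/mol, in at least four cases in five. Here: 31.5 kcal/mol with the median correction, 32.0 kcal/mol by the calculation: 0.5 kcal/mol apart, inside the margin.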